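Start on the left of the board, everyone. In `CCC[CH2:3][OH:4]`, C3 carries a propyl chain, the oxygen O4 and the hydrogen H3, and O4 carries H4. In `C[C:9](CC(F)(F)F)=[O:5]`, C9 is double-bonded to O5 and carries a methyl group and a methylene group that leads on to the trifluoromethyl group. On the right stand `CCC[CH:3]=[O:4]` and `C[C@H:9](CC(F)(F)F)[OH:5]`. The step drawn here, read from left to right, is an uncatalysed transfer of two hydrogens from an alcohol to a carbonyl group.

What has to change? You can read it off the drawing: H3-C3 and O4-H4 break, while H3-C9 and H4-O5 form. C3-O4 rises to a double bond, and C9-O5 drops to a single bond. So how high is the climb to the saddle point of this step? Is that height one number, or does it move when you change the kind of energy? And when you change the level?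

Let us fix the ground: energies are given in electronic energy at ωB97M-V/def2-TZVP//B3LYP-D3(BJ)/def2-SVP in the gas phase and a barrier is counted from the separated molecules, unless something else is named. The calculation gives a 28.1 kcal/mol barrier in electronic energy above the separated molecules at ωB97M-V/def2-TZVP//B3LYP-D3(BJ)/def2-SVP in the gas phase.

Now go through the kinds of energy, one at a time. With zero-point energy you get a 25.2 kcal/mol barrier in electronic energy with zero-point energy above the separated molecules at ωB97M-V/def2-TZVP//B3LYP-D3(BJ)/def2-SVP in the gas phase. What is the enthalpy of activation? It is the heat taken up at constant pressure on the way to the saddle point. For this step you have a 24.5 kcal/mol barrier in enthalpy above the separated molecules at ωB97M-V/def2-TZVP//B3LYP-D3(BJ)/def2-SVP in the gas phase. Free energy is the next stop, and there you find a 38.0 kcal/mol barrier in free energy (harmonic, 1 atm) above the separated molecules at ωB97M-V/def2-TZVP//B3LYP-D3(BJ)/def2-SVP in the gas phase. And the low modes? Treated after Grimme, they give a 39.0 kcal/mol barrier in free energy (low modes after Grimme, 1 atm) above the separated molecules at ωB97M-V/def2-TZVP//B3LYP-D3(BJ)/def2-SVP in the gas phase. And the standard state? The harmonic treatment gives a 36.1 kcal/mol barrier in free energy (harmonic, 1 M) above the separated molecules at ωB97M-V/def2-TZVP//B3LYP-D3(BJ)/def2-SVP in the gas phase. The treatment after Grimme gives a 37.1 kcal/mol barrier in free energy (low modes after Grimme, 1 M) above the separated molecules at ωB97M-V/def2-TZVP//B3LYP-D3(BJ)/def2-SVP in the gas phase.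

Now turn to the level, with the structures left alone. What does each level give? Side by side, keeping the structures of the saddle point and of the minima on both sides as B3LYP-D3(BJ)/def2-SVP gave them, the barrier in electronic energy above the separated molecules in the gas phase is 19.1 kcal/mol at B3LYP-D3(BJ)/def2-SVP, 17.1 kcal/mol at PBE0-D3(BJ)/def2-SVP, 22.4 kcal/mol at ωB97X-D/def2-SVP, 26.9 kcal/mol at ωB97X-D/def2-TZVP and 28.1 kcal/mol at ωB97M-V/def2-TZVP. How does each compare with the level of the geometry? Take the first case: from B3LYP-D3(BJ)/def2-SVP to PBE0-D3(BJ)/def2-SVP//B3LYP-D3(BJ)/def2-SVP the barrier, counted from the separated molecules, falls by 2.0 kcal/mol; both barriers are in electronic energy in the gas phase. Next, from B3LYP-D3(BJ)/def2-SVP to ωB97X-D/def2-SVP//B3LYP-D3(BJ)/def2-SVP the barrier, counted from the separated molecules, rises by 3.3 kcal/mol; both barriers are in electronic energy in the gas phase. And for the triple-zeta basis, from B3LYP-D3(BJ)/def2-SVP to ωB97X-D/def2-TZVP//B3LYP-D3(BJ)/def2-SVP the barrier, counted from the separated molecules, rises by 7.8 kcal/mol; both barriers are in electronic energy in the gas phase.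

Where does the step lead? The path has a reaction energy that comes to 1.1 kcal/mol in electronic energy between the minima at the two ends of the path at B3LYP-D3(BJ)/def2-SVP in the gas phase. The calculation also gives a reaction energy that comes to 0.3 kcal/mol in electronic energy between the minima at the two ends of the path at ωB97M-V/def2-TZVP//B3LYP-D3(BJ)/def2-SVP in the gas phase.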